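Looking at `[N-:7]=[N+:6]=[O:9].CC(C)O[C:4]1=[CH:3]CCC1>>CC(C)O[C@:4]12CCC[C@H:3]1[O:9][N:6]=[N:7]2`, the forecaster thought that nitrous oxide would be a weak, reluctant dipole. As drawn, from left to right, this step is a 1,3-dipolar cycloaddition of nitrous oxide to an alkene. Partner A is `[N-:7]=[N+:6]=[O:9]`, which bears N6, N7 and O9, and partner B is `CC(C)O[C:4]1=[CH:3]CCC1`, which bears C3 and C4.

Read off the drawing, partner B carries its isopropoxy group on C4, and C3 bears a hydrogen. C3 and C4 share the double bond of a five-membered carbon ring. Two bonds form, O9-C3 and N7-C4, and a second five-membered ring closes through C3, C4, N7, N6 and O9. The C3-C4 double bond drops to a single bond, and so does O9-N6.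

The forecaster reasoned that the isopropoxy group should raise the filled orbital of the alkene and ease the addition somewhat. It thought that the sluggishness of the dipole would outweigh that help. The forecaster expected that sluggishness to set the barrier above the weak complex of the partners. The forecaster argued that C3 should be the carbon that wants to bond first. It expected O9-C3 to be the shorter of the two forming bonds at the transition state. It expected N7-C4 to be the longer one because C4 would carry positive charge and be the more substituted carbon. The forecaster concluded that a quite exothermic ring closure and a poor dipole should make the transition state central.

A synthetic chemist wants three things from the calculation: the look of the bonds at the top of the climb, the direction in which charge moves, and the cost of the climb. The path runs in one stage, and its saddle point has a single imaginary frequency of 448i cm-1. Of the stretching of the two forming bonds in the imaginary mode, O9-C3 makes up 52%.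

The optimised structure has O9-C3 at 2.07 Å at the transition state. The forecast of 2.05 Å for O9-C3 turned out 0.02 Å too short, which counts as a hit. On the nitrogen side of the new ring, the calculation places N7-C4 at 2.08 Å. The forecast of 2.35 Å for N7-C4 turned out 0.27 Å too long. For scale, the finished ring has O9-C3 at 1.43 Å at the product end of the path and N7-C4 at 1.50 Å.

How far have the bonds come at the saddle point? Bond orders are Wiberg bond orders in the IAO basis and charges are IAO charges, at B3LYP-D3(BJ)/def2-SVP. The two new bonds stand at a bond order of 0.34 for O9-C3 at the transition state and a bond order of 0.37 for N7-C4. The bonds already present in the partners stand at a bond order of 1.36 for C3-C4, a bond order of 1.35 for O9-N6 and a bond order of 2.07 for N7-N6. O9-C3 has covered 37% of the way to its product bond order, and N7-C4 has covered 41% of the way to its product bond order. The two forming bonds have made 39% of their change in bond order on average. The blind forecast that the transition state would be central does not hold: the transition state is early.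

Now the direction of the charge. Of the two orbital pairings, the gap from the HOMO of partner A to the LUMO of partner B at B3LYP-D3(BJ)/def2-SVP, 10.5 eV, is larger than the gap from the HOMO of partner B to the LUMO of partner A at B3LYP-D3(BJ)/def2-SVP, 5.2 eV. In the computed structure, partner B has given up 0.26 e of charge at the transition state.

That leaves the cost. Unless something else is named, barriers are counted from the complex of the two partners and given in electronic energy, in the gas phase, at ωB97M-V/def2-TZVP//B3LYP-D3(BJ)/def2-SVP. Pulling the two partners into shape has its price, and the 38.7 kcal/mol of electronic energy to distort partner A, the 10.9 kcal/mol of electronic energy to distort partner B and the electronic interaction energy of -25.2 kcal/mol between them add up to the barrier of 24.4 kcal/mol in electronic energy above the separated molecules at B3LYP-D3(BJ)/def2-SVP in the gas phase. The whole step carries a reaction energy of -10.7 kcal/mol at ωB97M-V/def2-TZVP//B3LYP-D3(BJ)/def2-SVP in the gas phase, in electronic energy, between the minima at the two ends of the path. The climb to the saddle point comes out as a barrier of 34.6 kcal/mol at ωB97M-V/def2-TZVP//B3LYP-D3(BJ)/def2-SVP in the gas phase, in electronic energy, above the complex of the two partners. The blind forecast of 25.0 kcal/mol for the barrier in electronic energy above the complex of the two partners at ωB97M-V/def2-TZVP//B3LYP-D3(BJ)/def2-SVP in the gas phase turned out 9.6 kcal/mol too low.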